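The two reactions are the 4-chlorophenyl member, `C[N:2]=[N+:8]=[N-:7].Clc1ccc([C:4]#[CH:1])cc1>>C[n:2]1[n:8][n:7][c:4](-c2ccc(Cl)cc2)[cH:1]1`, and the oxazol-2-yl member, `C[N:2]=[N+:8]=[N-:7].c1coc([C:4]#[CH:1])n1>>C[n:2]1[n:8][n:7][c:4](-c2ncco2)[cH:1]1`. The pair shown is made of two reactions of a single class: from left to right as drawn, a 1,3-dipolar cycloaddition of an azide to an alkyne each time.

Both left-hand sides hold the same molecule, methyl azide, an open chain of the three nitrogens N2, N8 and N7 with the methyl group on N2. Beside it stands a terminal alkyne, in which C1 bears hydrogen and is triple-bonded to C4. Each right-hand side is a single molecule, a triazole, whose ring of five atoms runs N2, N8, N7, C4, C1. This molecule has two bonds that the left-hand side lacks, N2-C1 and N7-C4, and these close the ring. Gone are the C1-C4 triple bond and the N2-N8 and N8-N7 double bonds of the azide; these three atom pairs are ring bonds on the right-hand side. The one group changed between the 4-chlorophenyl member and the oxazol-2-yl member sits on C4, an atom whose bonds change: on the alkyne carbon on the left, and on the ring carbon between N7 and C1 on the right. The 4-chlorophenyl group is a benzene ring joined to C4 through one carbon, with chlorine on the ring carbon opposite that one. The oxazol-2-yl group is a ring of five atoms joined to C4 through the carbon that lies between its oxygen and its nitrogen.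

Reaction energies are ranked with their signs, the more negative being the lower, and not ranked at 1.0 kcal/mol or less apart; for both members the reaction energy is taken between the separate, relaxed molecules of the two sides, right-hand side less left-hand side; the reaction energies compared are electronic ones, for the gas phase; structures are not part of the comparison: reactants and products are those optimised at B3LYP-D3(BJ)/def2-SVP for both levels. For the reaction energy at B3LYP/def2-SVP the calculation returns -70.8 kcal/mol for the 4-chlorophenyl member and -73.5 kcal/mol for the oxazol-2-yl member; the two differ by 2.7 kcal/mol, with the oxazol-2-yl member the lower. At B3LYP-D3(BJ)/def2-SVP, -76.1 kcal/mol is computed as the reaction energy of the 4-chlorophenyl member, -78.3 kcal/mol as that of the oxazol-2-yl member; the difference comes to 2.2 kcal/mol, and the lower value belongs to the oxazol-2-yl member. Run the oxazol-2-yl member's reaction forwards and the 4-chlorophenyl member's backwards, on paper: the energy of that exchange is the oxazol-2-yl member's reaction energy less the 4-chlorophenyl member's. Between B3LYP/def2-SVP and B3LYP-D3(BJ)/def2-SVP the shifts in reaction energy are -5.3 kcal/mol for the 4-chlorophenyl member, -4.8 kcal/mol for the oxazol-2-yl member: the difference goes from -2.7 kcal/mol to -2.2 kcal/mol, a change of 0.5 kcal/mol. The count for this class covers 420 pairs built from 327 reactions: one reaction energy shifts by 6.4 kcal/mol and a pair's difference by 0.5 kcal/mol (median sizes); in eight pairs out of ten the difference changes by 1.0 kcal/mol at most; a lower member is named at B3LYP/def2-SVP in 267 pairs; at B3LYP-D3(BJ)/def2-SVP that member stays lower in 229, gives way in 3, and the call is too close in 35; this pair was itself counted. For one more pair from the class, take the difference as it stands at B3LYP/def2-SVP and use that value at B3LYP-D3(BJ)/def2-SVP: eight pairs out of ten stay within 1.0 kcal/mol; the ranking is kept in 229 of 267 ranked pairs; for a single reaction energy the median shift is 6.4 kcal/mol, two times the difference's 0.5 kcal/mol or more; the 1.0 kcal/mol reflects how the differences scatter, not how accurate either level is. Carried over unchanged, this pair's difference would be off by 0.5 kcal/mol, within the 1.0 kcal/mol allowed; the ranking is the same both times: the oxazol-2-yl member lies lower at B3LYP/def2-SVP and at B3LYP-D3(BJ)/def2-SVP.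

How often such an estimate holds was counted on some computed cases of the class; for further cases it may hold less often.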